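Let us start at the board with the forecaster's first thought: it reasoned that the two molecules would join in a single event, with both new carbon-carbon contacts partly made at one saddle point. Now we name the players: partner A is `[CH2-:6]/[N+:5](C)=[CH:4]/C#N`, which bears C4, N5 and C6, and partner B is `[CH2:9]=[CH:2]OC(C)=O`, which bears C2 and C9. As drawn, C6 is a bare methylene end with a formal negative charge, N5 carries a methyl group and a formal positive charge, and C4 carries the cyano group. On the other molecule, C2 holds the acetoxy group and C9 is the terminal methylene carbon of the alkene. The product `CC(=O)O[C@H]1CCN(C)[C@H]1C#N` is a five-membered ring with one nitrogen in it.

What must happen is plain from the drawings. C4-C2 forms and C6-C9 forms, and nothing has to leave.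

Now the lengths. The forecaster thought that C6 and C9 were both open, unsubstituted carbons, so that their contact should be the tighter one at the saddle point. It reasoned that the cyano group on C4 would pull charge away and make that end less eager to bond. It also argued that the acetoxy group on C2 would get in the way and would support some positive character there. From this the forecaster concluded that the contact between C4 and C2 should be the more stretched of the pair.

Then the barrier. The forecaster judged the ylide to be very reactive, and it expected the electronic cost of the encounter to be small. It thought that the free-energy cost would come mainly from bringing two molecules to one place and freezing their motions. With both contacts still long and the ring unclosed, the forecaster expected an early transition state.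

We turn to the computed endo saddle point, which carries a single imaginary frequency of 383i cm-1. We look at the cyano-bearing end of partner A, where the optimised structure has a C4-C2 distance of 2.48 Å at the transition state. For that contact, the forecast of 2.45 Å for C4-C2 was 0.03 Å too short, which counts as a hit. At the methylene end we find a C6-C9 distance of 2.29 Å. Here the forecast of 2.15 Å for C6-C9 was 0.14 Å too short, which counts as a hit. Set side by side, C4-C2 at the transition state, 2.48 Å, is longer than C6-C9, 2.29 Å.

How far have the bonds come by another yardstick? A word on terms: by bond order is meant the Wiberg bond order in the IAO basis, by charge the IAO charge, at B3LYP-D3(BJ)/def2-SVP. The calculation finds C4-C2 with a bond order of 0.24 at the transition state and C6-C9 with a bond order of 0.33. The alkene bond of partner B appears as C2-C9 with a bond order of 1.58, and within partner A we have C6-N5 with a bond order of 1.36. Averaged over the pair, the two forming bonds have made 29% of their change in bond order on average. On the position of the saddle point along the path, the blind forecast that the transition state would be early holds: this is an early transition state.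

What does it cost to get there? We fix the convention once: energies are given in free energy (harmonic, 1 atm) at ωB97M-V/def2-TZVP//B3LYP-D3(BJ)/def2-SVP in the gas phase, unless something else is named, and a barrier is counted from the separated molecules. We can split the electronic energy into what each partner pays to change shape and what they get back from each other. In that split, the 9.5 kcal/mol of electronic energy to distort partner A, the 6.2 kcal/mol of electronic energy to distort partner B and the electronic interaction energy of -18.5 kcal/mol between them add up to the barrier of -2.8 kcal/mol in electronic energy above the separated molecules at B3LYP-D3(BJ)/def2-SVP in the gas phase. Of the two shape changes, the electronic distortion energy of partner A at B3LYP-D3(BJ)/def2-SVP in the gas phase, 9.5 kcal/mol, is larger than that of partner B, 6.2 kcal/mol. At the far end of the reaction the ring closure comes with a reaction energy of -48.2 kcal/mol in free energy (harmonic, 1 atm) between the separate, relaxed molecules of the two sides at ωB97M-V/def2-TZVP//B3LYP-D3(BJ)/def2-SVP in the gas phase. Finally we write on the board the climb itself, which comes out as a barrier of 16.5 kcal/mol in free energy (harmonic, 1 atm) above the separated molecules at ωB97M-V/def2-TZVP//B3LYP-D3(BJ)/def2-SVP in the gas phase. The blind forecast of 20.0 kcal/mol for the barrier in free energy (harmonic, 1 atm) above the separated molecules at ωB97M-V/def2-TZVP//B3LYP-D3(BJ)/def2-SVP in the gas phase was 3.5 kcal/mol too high.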